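`O=[c:8]1[o:7][c:9](-c2ccc(-c3cccc(C(F)(F)F)c3)o2)[n:2][s:5]1`

C9 bears a furan ring and C8 a carbonyl oxygen in the reaction as drawn: `O=[c:8]1[o:7][c:9](-c2ccc(-c3cccc(C(F)(F)F)c3)o2)[n:2][s:5]1>>O=[C:8]=[O:7].FC(F)(F)c1cccc(-c2ccc([C:9]#[N+:2][S-:5])o2)c1`. The step drawn here, read from left to right, is a loss of carbon dioxide from a 1,3,4-oxathiazol-2-one to a nitrile sulfide. Besides the furan, the reactant holds one five-membered heterocycle, closed in the order C8, O7, C9, N2, S5. C8 has O7 and S5 as its ring neighbours, and its carbonyl oxygen stands outside the ring. C9 is joined to O7 by a single bond and to N2 by a double bond, and its third bond goes to the furan ring, at a furan carbon next to the furan oxygen. N2 and S5 carry no substituent, and a single bond links the two. The other carbon next to the furan oxygen bears a phenyl ring, and this phenyl ring carries a trifluoromethyl group meta to its bond to the furan. No atom of the reactant carries a formal charge as drawn.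

Two ring bonds break: C9-O7 and S5-C8. These two bonds flank the C8-O7 bond, so the ring divides into a fragment of C8, O7 and the carbonyl oxygen and a fragment of C9, N2 and S5. C8-O7 rises to a double bond, and C9-N2 rises to a triple bond. The new molecules are carbon dioxide, `O=[C:8]=[O:7]`, in which C8 bears its two oxygens by double bonds, and the nitrile sulfide `FC(F)(F)c1cccc(-c2ccc([C:9]#[N+:2][S-:5])o2)c1`. In the nitrile sulfide, C9 bears the furan ring and the triple bond to N2, N2 has a formal positive charge, and S5, a terminal atom bonded to N2 alone, has a formal negative charge.

Both barriers count from the reactant at its lowest located minimum, at B3LYP-D3(BJ)/def2-SVP, with geometries and harmonic frequencies of that level, as an ideal gas at 298.15 K and 1 atm; in this class one molecule passes through the saddle point. From electronic to Gibbs free energy a barrier adds three changes: zero-point energy, thermal enthalpy, and entropy times minus the temperature. In electronic energy 35.4 kcal/mol, in free energy 30.5 kcal/mol: this reaction's correction comes to -4.9 kcal/mol. By itself the entropy term is -3.3 kcal/mol: on one molecule's way to the saddle point, translation and nearly all rotation stay as they were. 197 reactions counted for the class: a median correction of -3.4 kcal/mol, four in five between -4.0 kcal/mol and -2.9 kcal/mol; here it lies under that range. Taking 3.4 kcal/mol off the electronic barrier of each of these reactions gave the one in free energy to within 0.6 kcal/mol in at least four cases in five: the margin to keep. 35.4 kcal/mol less 3.4 kcal/mol leaves 32.0 kcal/mol; computed: 30.5 kcal/mol; the gap, 1.5 kcal/mol, lies outside the margin. This step's electronic barrier is better taken from ωB97M-V/def2-TZVP, which on the same geometries gives 43.9 kcal/mol.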